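`O=c1o[cH:9][cH:2][cH:8][c:1]1F.CS[C:3]#[C:7]C>>CS[C:3]1=[C:7](C)[C@@H:9]2OC(=O)[C@@:1]1(F)[CH:8]=[CH:2]2`

`O=c1o[cH:9][cH:2][cH:8][c:1]1Cl.CS[C:3]#[C:7]C>>CS[C:3]1=[C:7](C)[C@H:9]2OC(=O)[C@:1]1(Cl)[CH:8]=[CH:2]2`

Taken from left to right as drawn, the one reaction is a Diels-Alder reaction of a 2-pyrone with an alkyne and so is the other.

The fluoro member and the chloro member share one alkyne on the left-hand side: C3 and C7 are joined by a triple bond, C3 carries a methylthio group and C7 a methyl group. The second molecule on that side, in each member, is a pyrone, a six-membered ring of five carbons and one oxygen with a carbonyl group in the ring. The right-hand side of each member holds a single bridged bicyclic molecule with C1 and C9 as its bridgeheads. Three bridges link these two atoms: C3 and C7, C8 and C2, and the ester group of the former pyrone. Two bonds are new on the right-hand side, C1-C3 and C9-C7. None is gone entirely; C3-C7 drops to a double bond, C1-C8 drops to a single bond, as does C2-C9, and C8-C2 rises to a double bond. The one group changed from member to member stands on C1, itself an atom whose bonds change: fluorine in the fluoro member, chlorine in the chloro member. On the left-hand side C1 is a ring carbon next to the carbonyl carbon; on the right-hand side it is a bridgehead that bears the group.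

Neither kind of energy has structures of its own: structures and harmonic frequencies are those of B3LYP-D3(BJ)/def2-SVP; a reaction energy is, for both members, the difference between the separate, relaxed molecules of the two sides, left-hand side subtracted from right-hand side; only the kind of energy changes; level and medium stay B3LYP-D3(BJ)/def2-SVP and the gas phase; a difference of 1.0 kcal/mol or less is too close to call; above that, the lower reaction energy is the more negative or less positive one; the zero-point-corrected energy of a molecule is its electronic energy together with what its harmonic vibrations hold at absolute zero. In electronic energy the fluoro member shows a reaction energy of -38.2 kcal/mol, the chloro member one of -35.4 kcal/mol; the two differ by 2.8 kcal/mol, with the fluoro member the lower. The fluoro member has a reaction energy of -34.6 kcal/mol in the zero-point-corrected energy, the chloro member one of -31.9 kcal/mol, so that the fluoro member lies 2.7 kcal/mol lower. The difference, the chloro member's reaction energy less the fluoro member's, is what a formal exchange would cost or give: the chloro member's reaction forwards together with the fluoro member's backwards. From electronic energy to the zero-point-corrected energy, +3.6 kcal/mol is the shift of the fluoro member's reaction energy and +3.5 kcal/mol that of the chloro member's; the difference reads +2.8 kcal/mol in electronic energy and +2.7 kcal/mol in the zero-point-corrected energy and so changes by 0.1 kcal/mol. Within the class (533 counted pairs from 315 reactions), the median sizes are 4.2 kcal/mol for the shift of a reaction energy and 0.2 kcal/mol for the change of a difference; in eight pairs out of ten the change stays at 0.6 kcal/mol or less; of 414 pairs with a lower member in electronic energy, that member is still the lower in the zero-point-corrected energy in 393, the other one in none, and the call is too close in 21; that count includes this pair. For one more pair from the class, the difference in the zero-point-corrected energy can be put equal to the one in electronic energy, a rule that is off by 0.6 kcal/mol or less eight times out of ten; the lower member stays the lower in 393 of 414 pairs that can be ranked; the 0.2 kcal/mol of a difference compares with 4.2 kcal/mol for a reaction energy on its own: at least double; what is measured is the change of the kind of energy, not the error of the harmonic treatment. This pair: a change of 0.1 kcal/mol in the difference, within the 0.6 kcal/mol that covers eight pairs in ten; and the fluoro member keeps the lower reaction energy from electronic energy to the zero-point-corrected energy.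

How often such an estimate holds was counted on some computed cases of the class; for further cases it may hold less often.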